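Let us put the step on the board: `[N:8]([C@@H]([C@H](CC)C)C(N1CCC[C@@H]1C(=O)N1C(=O)C=C([C@@H]1C(C)C)OC)=O)(C)CCC[CH2:1][Br:2]>>C1(C=C([C@H](C(C)C)N1C([C@@H]1N(CCC1)C([C@H]([C@@H](C)CC)[N+:8]1(C)[CH2:1]CCC1)=O)=O)OC)=O.[Br-:2]`.

To the forecaster, the first concern on seeing these structures was the charge that would have to separate before the saddle point. As drawn, the step is a displacement of bromide by an amine of the same chain, which closes a ring. We can read the essentials off the drawing: the product carries a new five-membered ring around a positively charged nitrogen, and a bromide ion stands beside it. The two bonds in play are N8-C1, which forms, and C1-Br2, which breaks.

The forecaster reasoned that this separation of charge would demand a strongly stretched C1-Br2 at the saddle, and it expected a fairly short N8-C1 there. The short tether should keep the approach from being linear, which would add a little to the barrier. The forecaster judged that the branching next to N8 would also raise the barrier a little. The neighbouring amide carbonyl group should make the nitrogen a slightly weaker nucleophile. The forecaster argued that these effects would push the nitrogen to attack from somewhat further off than a small amine would. Working the other way, the carbonyl dipoles and polarised carbon-hydrogen bonds of so large a molecule should shelter the incipient ammonium centre and the departing bromide from within. That should lower the barrier noticeably. Bromide should also be a good leaving group. The forecaster concluded with one figure for the barrier and one length for each of the two bonds.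

Now we turn to the calculation. The origin of both energies and geometries is a neural network potential named OrbMol v2. Gas-phase electronic energy is meant, measured from the minimum at the start of the path, if nothing else is said. How high is the climb? The calculation arrives at a barrier that comes to 26.6 kcal/mol. The blind forecast of 24.0 kcal/mol for the barrier ended up 2.6 kcal/mol too low. For the energy balance of the whole step, we write down a reaction energy of -0.5 kcal/mol between the two end minima, the products staying together as an ion pair. A single initial conformer stands behind the barrier.

How far have the two bonds changed at the transition state? GFN2-xTB supplied the Wiberg bond orders. Here we find an N8-C1 bond order of 0.38 in the transition structure, beside a C1-Br2 bond order of 0.48.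

Next come the distances, and we begin with the bond that breaks. On the board go C1-Br2 measuring 1.96 Å at the reactant end and C1-Br2 measuring 2.58 Å at the saddle. The guess of 2.55 Å for C1-Br2 proved 0.03 Å too short. Turning to the bond that forms, we write N8-C1 measuring 1.51 Å at the product end of the path and N8-C1 measuring 1.99 Å at the saddle. The guess of 2.05 Å for N8-C1 ended up 0.06 Å too long. The potential imitates ωB97M-V/def2-TZVPD.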